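Question: which bonds change in `[H]/N=[C:6](\C)[C:8](=[C:7](N)N)[NH2:3]>>[H]/N=[C:6](\C)[C:7](N)(N)[C-:8]=[NH2+:3]`, and what does each reacting atom carry on either side of the step?

C7-C6 has to form and C8-C6 has to break, and the order of C8-C7 and of C8-N3 changes in the same step. What is called its class here: steps of two public data sets, computed anew, whose bonds form, break and change in order between the same elements and in the same pattern as this one's.

The reactant is an open-chain alkene with no ring, and its carbon-carbon double bond joins C8 and C7. C7 bears two amino groups beside that double bond. C8 bears the amino nitrogen N3 and the imine carbon C6, so all three other labelled atoms are bonded to C8, and C6 and C7 are not bonded to each other in the reactant. C6 carries a methyl group and a double bond to an imine nitrogen, which itself bears one hydrogen. Nothing in the reactant carries a formal charge.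

C6 keeps its methyl group and its imine double bond on both sides of the step; what differs is the carbon that holds it, C8 in the reactant and C7 in the product. At the saddle point C6, C7 and C8 form a three-membered ring, and C8-N3 lies outside that ring.

In the product, C7-C6 is the new bond, C8-C7 drops to a single bond and C8-N3 rises to a double bond. C7 now has four single bonds, to its two amino groups, to C6 and to C8. C8 has two neighbours, C7 and N3, and bears a formal negative charge. N3 carries two hydrogens and a formal positive charge.

Both barriers are electronic energies in the gas phase, counted from the minimum at the reactant end of the path, on geometries from B3LYP-D3(BJ)/def2-SVP. This step's barrier reads 76.6 kcal/mol at B3LYP/def2-SVP and 76.1 kcal/mol at B3LYP-D3(BJ)/def2-SVP, a move by -0.5 kcal/mol. For that change the class's median is -0.1 kcal/mol over 116 steps computed alike; eight of ten lie between -0.6 kcal/mol and +0.3 kcal/mol; this step lies inside that span. A small median move, -0.1 kcal/mol: what counts on a next step of this class computed alike is the allowance, 0.5 kcal/mol around the barrier at B3LYP/def2-SVP with the median added: it held in eight of ten or more of these steps. For this step the sum is 76.5 kcal/mol and the barrier at B3LYP-D3(BJ)/def2-SVP 76.1 kcal/mol: 0.4 kcal/mol apart, within the allowance; without the median added the miss is 0.5 kcal/mol; this step is one of the 116 steps counted.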